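Start with the groups at the reacting atoms, because you can read them straight off the drawing: `O=C(C(F)(F)F)[C:6]#[N+:3][S-:5].C/[N:8]=[CH:7]/CC(F)F>>C[N:8]1[C:6](C(=O)C(F)(F)F)=[N:3][S:5][C@@H:7]1CC(F)F`. As drawn, from left to right, this step is a 1,3-dipolar cycloaddition of a nitrile sulfide to an imine.

What sits on C6 in the left-hand molecule? A trifluoroacetyl group, with its carbonyl carbon bonded directly to C6. C6 also has a triple bond to N3, which carries a formal positive charge, and N3 is bonded to S5, which carries a formal negative charge.

Now look at the second molecule. It is an imine, and N8-C7 is its double bond. N8 bears a methyl group. C7 bears one hydrogen and a methylene group, which is itself bonded to a carbon with two fluorines and one hydrogen.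

And what stands on the right-hand side? One neutral molecule, a five-membered ring of one sulfur, two nitrogens and two carbons.

Which bonds are new? C6-N8 forms, and S5-C7 forms. Each of them joins an atom of one reactant to an atom of the other.

Which bonds are gone? No bond is drawn as broken outright. C6-N3 is triple on the left and double on the right, and N8-C7 drops to a single bond. The formal charges on N3 and S5 are gone as well.

What do you find at the reacting atoms in the product? C6 carries the trifluoroacetyl group as its third neighbour. C7 has four different substituents, S5, N8, the hydrogen and the fluorinated side chain, and you see it drawn with one defined configuration.

All energies are electronic energies in the gas phase; the two levels differ in how the energy is computed, not in the structures: the geometries are those of B3LYP-D3(BJ)/def2-SVP; reaction energies are differences between the separate, relaxed molecules of the two sides.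

At B3LYP-D3(BJ)/def2-SVP this step's reaction energy is -45.7 kcal/mol; at ωB97M-V/def2-TZVP it is -52.1 kcal/mol, a shift of -6.4 kcal/mol.

In this class, with 69 steps counted, the median shift is -5.4 kcal/mol, with eight of ten between -6.8 kcal/mol and -4.4 kcal/mol; among those counted, this step lies inside that span.

With a further step of this class in hand, take 5.4 kcal/mol off the value at B3LYP-D3(BJ)/def2-SVP, and the result estimates that step's reaction energy at ωB97M-V/def2-TZVP; 1.4 kcal/mol is the margin, that span's farthest reach from its median; it is the shift's spread that the margin measures: how near either level comes to the true value is another matter.

On this step: -45.7 kcal/mol less 5.4 kcal/mol gives -51.1 kcal/mol; the calculation at ωB97M-V/def2-TZVP has -52.1 kcal/mol, a gap of 1.0 kcal/mol, inside the margin.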